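`[CH2:2]=[O+:5][O-:6].Fc1c(F)c(F)c(C[OH:1])c(F)c1F`

The bonds to look at are C2-O1, O6-H1 and O1-H1, and they sit in this reaction: `[CH2:2]=[O+:5][O-:6].Fc1c(F)c(F)c(C[OH:1])c(F)c1F>>Fc1c(F)c(F)c(C[O:1][CH2:2][O:5][OH:6])c(F)c1F`. As drawn, from left to right, this step is an addition of the O-H bond of a single water or alcohol molecule across a carbonyl oxide, computed in the gas phase.

On the left stand two separate molecules. One is the carbonyl oxide `[CH2:2]=[O+:5][O-:6]`, a chain of three heavy atoms: C2, O5 and O6. As drawn, C2 is a methylene end with two hydrogens and no carbon group on it, double-bonded to O5. O5 carries the formal positive charge and the terminal O6 the formal negative charge. The other molecule is the alcohol `[OH:1]Cc1c(F)c(F)c(F)c(F)c1F`, a benzene ring with five fluorine atoms. The sixth ring carbon holds a methylene group, and that group carries O1, the hydroxyl oxygen, with H1 on it.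

On the right stands one molecule, `[OH:6][O:5][CH2:2][O:1]Cc1c(F)c(F)c(F)c(F)c1F`. Its open chain runs from the benzylic methylene through O1, C2, O5 and O6 and ends in H1. The end of that chain is a hydroperoxide, and O1 is now an ether oxygen.

C2-O1 is the new bond that links the two molecules, from the alcohol's oxygen to the methylene end of the carbonyl oxide. O1-H1 is lost. O6-H1 is a new bond, on the terminal oxygen. C2-O5 drops to a single bond. The formal charges on O5 and O6 are gone from the drawing, and the product carries none anywhere.

In this class two molecules become one; each reaction energy is the difference between the separate, relaxed molecules of the two sides: what the product side has, less what the reactant side has; energies, geometries and harmonic frequencies alike come from B3LYP-D3(BJ)/def2-SVP, gas phase; 298.15 K, every species an ideal gas at 1 atm. This step's reaction energy: -55.5 kcal/mol in electronic energy, -39.8 kcal/mol in free energy; the correction is +15.7 kcal/mol. +12.6 kcal/mol is the entropy term by itself: two freely moving molecules have become one, which trades translation and rotation for vibration; the remaining +3.1 kcal/mol of the correction comes from zero-point energy and thermal enthalpy. For the 22,021 computed steps of whatever class in which two molecules become one, the largest with 28 non-hydrogen atoms, +18.1 kcal/mol is the median correction, and from +16.1 kcal/mol to +19.7 kcal/mol lie four in five; for a similar step of a class not counted here: add 18.1 kcal/mol to its electronic reaction energy; margin 2.0 kcal/mol. The margin is too narrow for some kinds of joining, though, whose correction is only about 15 kcal/mol. In this class by itself 95 steps are counted: a median correction of +15.4 kcal/mol, with four in five from +13.6 kcal/mol to +16.6 kcal/mol; this step lies inside that range. Knowing the class sharpens the estimate: add 15.4 kcal/mol to the electronic reaction energy of a further step to reach the one in free energy, margin 1.8 kcal/mol, as far as that range reaches from the median; the two margins come from how far the corrections scatter; the error of the level itself is in neither. Here the rule by the count of molecules yields -37.4 kcal/mol and the calculation -39.8 kcal/mol: a gap of 2.4 kcal/mol, outside that rule's margin of 2.0 kcal/mol. The class's rule on this step: -55.5 kcal/mol plus 15.4 kcal/mol gives -40.1 kcal/mol, 0.3 kcal/mol from the computed -39.8 kcal/mol, inside the class's margin of 1.8 kcal/mol; here the class's rule comes nearer.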